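`N[O:6][C:1](=O)C[CH2:8]O>>O=[C:1]1C[CH:8]1O.N[OH:6]`

The reactant is an open chain: an ester group whose single-bonded oxygen bears an amino group, then a methylene group, then a carbon with a hydroxyl group and hydrogens. On the product side stand a three-membered ring ketone with a hydroxyl group and a separate hydroxylamine molecule. C8-C1 forms and O6-H8 forms; C8-H8 breaks and C1-O6 breaks. In the calculation, the product end of the path is one complex in which the product molecules lie side by side.

The Wiberg bond orders (IAO basis, at B3LYP-D3(BJ)/def2-SVP) of the bonds that change, each at the reactant end of the path, at the transition state and at the product end: C8-C1 0.01, 0.34, 0.95; O6-H8 0.00, 0.56, 0.82; C8-H8 0.94, 0.25, 0.00; C1-O6 1.05, 0.43, 0.00.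

C8-H8 joins the hydroxyl-bearing carbon to one of its hydrogens, and C8-C1 is the bond that closes the ring onto the carbonyl carbon. For these bonds the computed path shows that of the bonds that form or break, C8-H8, which breaks, has come furthest at the transition state, 74% of its change in bond order, and C8-C1, which forms, least, 35%.

In e, and once more in the order reactant end of the path, transition state, product end, the named atoms bear these IAO charges, at B3LYP-D3(BJ)/def2-SVP: C8 -0.02, -0.20, 0.02; H8 0.11, 0.32, 0.34; O6 -0.27, -0.34, -0.46; C1 0.51, 0.44, 0.37.

C8 is the chain's end carbon, with the hydroxyl group on one side and the methylene group on the other. The optimised structures show that at the transition state C8 is more negative than at the reactant end of the path, by 0.18 e, and than at the product end, by 0.22 e.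

H8 is the hydrogen that starts on that carbon and ends on the oxygen next to the amino group. By the computed charges, among the named atoms H8 has become more positive by 0.21 e on the way to the transition state, more than any other.

Taken together, the named atoms bear more charge, whatever its sign, at the transition state than at either end of the path.

Reactant end of the path, transition state, product end: in that order, the sum of the Wiberg orders of the changing bonds that end at one atom: C8 (C8-C1 and C8-H8): 0.95, 0.59, 0.95, the transition state's the lowest of the three; H8 (O6-H8 and C8-H8): 0.94, 0.81, 0.82, the transition state's neither the lowest nor the highest of the three by as much as 0.10.

Where a labelled atom with two or more changing bonds is more negative at the transition state than at either end of the path, the sum of these bonds' orders is lowest at the transition state, by 0.10 or more against both ends, in 95 of every 100 such atoms in the steps computed for this set as this one was, neither lowest nor highest by that much in 5, and highest in 0; C8 belongs to the 95 with the lowest sum at the transition state.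

The four reacting atoms C8, H8, O6 and C1 form one ring at the transition state, and for passing through it the calculation gives a barrier in electronic energy above the minimum at the reactant end of the path at ωB97M-V/def2-TZVP//B3LYP-D3(BJ)/def2-SVP in the gas phase that comes to 99.9 kcal/mol.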